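The forecaster thought at once of a methyl group travelling within one molecule, from a positively charged nitrogen to a negatively charged carbon. The reactant is `C/[C-:3]=C(\N)[N+:9]([CH3:2])(N)N` and the product is `C[C:3]([CH3:2])=C(N)[N:9](N)N`. In the drawn structures the methyl carbon C2 is attached to N9, which bears a formal positive charge. C3 bears a formal negative charge and is joined by a double bond to the carbon that carries N9. C2-N9 breaks and C2-C3 forms, and the reacting atoms make up a ring of four.

How high should the climb be? The forecaster reasoned that a methyl transfer inside a ring of four atoms would carry an intrinsic cost. It reasoned also that cancelling the two opposite charges should give the step a large driving force. It thought that trading a weak carbon-nitrogen bond for a strong carbon-carbon bond would add to that driving force. From these two opposing considerations the forecaster inferred its value for the barrier.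

What should the saddle point look like? The forecaster pictured C2 letting go of nitrogen while it takes hold of carbon, in a roughly balanced geometry. It expected the breaking bond to be stretched beyond its normal length. It expected the forming bond to be the longer of the two, since the forecaster judged the new bond to be the stronger one. The forecaster concluded that the transition state would be central.

What does the calculation give for the geometry? The path has a single stage. The methyl carbon starts with a C2-N9 distance of 1.48 Å at the reactant end of the path and ends with a C2-C3 distance of 1.51 Å at the product end of the path. Between these two minima, the saddle point shows 2.38 Å for C2-C3 and 2.00 Å for C2-N9 at the transition state.

How far have the two bonds changed there? For this question, the charges are IAO charges and the bond orders are of Wiberg's kind, in the IAO basis, at B3LYP-D3(BJ)/def2-SVP. The calculation gives a C2-C3 bond order of 0.43 at the transition state and a C2-N9 bond order of 0.45. In terms of progress, on average the two forming and breaking bonds stand at 47% of their change in bond order.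

What of the energies? Throughout, energies are given in electronic energy at M06-2X/def2-TZVP//B3LYP-D3(BJ)/def2-SVP in the gas phase, unless something else is named, and a barrier is counted from the minimum at the reactant end of the path. The calculation gives a 44.6 kcal/mol barrier in electronic energy above the minimum at the reactant end of the path at M06-2X/def2-TZVP//B3LYP-D3(BJ)/def2-SVP in the gas phase. For the whole step it gives a reaction energy of -62.8 kcal/mol in electronic energy between the minima at the two ends of the path at M06-2X/def2-TZVP//B3LYP-D3(BJ)/def2-SVP in the gas phase.

Now the verdicts, item by item. On the forming bond: the blind forecast of 2.15 Å for C2-C3 at the transition state came out 0.23 Å too short. On the breaking bond: the forecast of 1.95 Å for C2-N9 came out 0.05 Å too short, which counts as a hit. On the place of the saddle point along the path: the blind forecast that the transition state would be central holds: the saddle point is central. On the barrier: the blind forecast of 26.0 kcal/mol for the barrier in electronic energy above the minimum at the reactant end of the path at M06-2X/def2-TZVP//B3LYP-D3(BJ)/def2-SVP in the gas phase came out 18.6 kcal/mol too low.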